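In the beta-lactam `CC(=O)c1ccc([C@H:5]2[CH2:3][C:2](=O)[N:4]2C)cc1` the four ring atoms are C5, C3, C2 and N4, joined in that order, and the ring closes through the bond from N4 back to C5. C2 is the carbonyl carbon of the amide, with its oxygen outside the ring. N4 is the amide nitrogen and bears a methyl group. C3 is a methylene carbon between C2 and C5 and carries two hydrogens. C5 carries one hydrogen and a benzene ring, and it is the one stereocentre of the molecule as drawn. The acetyl group is bonded to no reacting atom: it stands on the para carbon of the benzene ring, three ring bonds from the carbon that bears C5.

The reaction as drawn is `CC(=O)c1ccc([C@H:5]2[CH2:3][C:2](=O)[N:4]2C)cc1>>CC(=O)c1ccc([CH:5]=[CH2:3])cc1.C[N:4]=[C:2]=O`. As drawn, from left to right, this step is a [2+2] cycloreversion of a beta-lactam to an alkene and an isocyanate.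

Four bonds change, and they are the four bonds of the beta-lactam ring. Two of them break, C3-C2 and C5-N4, and these two share no atom. C3-C5 rises to a double bond in the alkene `[CH2:3]=[CH:5]c1ccc(C(C)=O)cc1`, where C5 keeps its hydrogen and the benzene ring and C3 keeps its two hydrogens. N4-C2 rises to a double bond in the isocyanate `C[N:4]=[C:2]=O`, where N4 keeps its methyl group and C2 keeps its oxygen. The acetyl group and the benzene ring carry over unchanged, and the alkene has a terminal methylene carbon at C3 and no stereocentre at C5.

In this class one molecule passes through the saddle point; level, geometries and harmonic frequencies: B3LYP-D3(BJ)/def2-SVP, gas phase; both barriers count from the reactant at its lowest located minimum. Vibrations keep half a quantum each even at absolute zero: the zero-point energy; its change on the way to the saddle point goes into the barrier. 49.1 kcal/mol in electronic energy, 46.6 kcal/mol with zero-point energy: a correction of -2.5 kcal/mol. In the 43 reactions counted for this class the median correction is -3.3 kcal/mol, four in five from -3.5 kcal/mol to -2.5 kcal/mol. A margin of 0.8 kcal/mol around the electronic barrier less 3.3 kcal/mol took in at least four in five of these reactions: keep it for a further reaction. For this reaction the median correction gives 45.8 kcal/mol, the computed barrier 46.6 kcal/mol: a gap of 0.8 kcal/mol, inside the margin.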